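How high is the barrier for this hydrogen transfer, and how much does that number depend on the level of theory?

Take the drawing to begin with: `FC(F)[CH2:7][OH:8].COc1ccccc1[C:3](C(F)(F)F)=[O:1]>>FC(F)[CH:7]=[O:8].COc1ccccc1[C@H:3](C(F)(F)F)[OH:1]`. On the left, C7 carries a difluoromethyl group, the hydroxyl oxygen O8 with its hydrogen H8, and a further hydrogen, H7. C3 in the other molecule is the carbonyl carbon, doubly bonded to O1. It carries a trifluoromethyl group and a six-membered benzene ring, and that ring has a methoxy group on the atom next to the one joined to C3.

Now read across the arrow. H7 leaves C7 and ends on C3, while H8 leaves O8 and ends on O1. So two bonds form, H7-C3 and H8-O1, and two break, H7-C7 and O8-H8. C7-O8 rises to a double bond, and C3-O1 drops to a single bond. On the right, C3 holds four different groups: the former H7, the hydroxyl oxygen O1, the trifluoromethyl group and the ring.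

As drawn, from left to right, this step is an uncatalysed transfer of two hydrogens from an alcohol to a carbonyl group.

The saddle point and the minima on both sides were optimised at B3LYP-D3(BJ)/def2-SVP, and each other level is a single point on those same structures. That leaves three questions. What does each other level do to the barrier found at the level of those structures? How high is the barrier at each level? And what separates the two sides of the equation at each level?

One convention comes ahead of any energy: what follows is electronic energy at B3LYP-D3(BJ)/def2-SVP in the gas phase, with each barrier counted from the separated molecules, wherever nothing else is named.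

Take the shifts one level at a time, for this one saddle point. To begin with, with B3LYP-D3(BJ)/def2-SVP as the reference, B3LYP/def2-SVP//B3LYP-D3(BJ)/def2-SVP gives a barrier, counted from the separated molecules, that is 6.8 kcal/mol higher, in electronic energy in the gas phase. Next, with B3LYP-D3(BJ)/def2-SVP as the reference, PBE0-D3(BJ)/def2-SVP//B3LYP-D3(BJ)/def2-SVP gives a barrier, counted from the separated molecules, that is 1.7 kcal/mol lower, in electronic energy in the gas phase. Keeping that name and taking the other basis set, with B3LYP-D3(BJ)/def2-SVP as the reference, PBE0-D3(BJ)/def2-TZVP//B3LYP-D3(BJ)/def2-SVP gives a barrier, counted from the separated molecules, that is 4.1 kcal/mol higher, in electronic energy in the gas phase. For the third name, with B3LYP-D3(BJ)/def2-SVP as the reference, ωB97X-D/def2-SVP//B3LYP-D3(BJ)/def2-SVP gives a barrier, counted from the separated molecules, that is 3.6 kcal/mol higher, in electronic energy in the gas phase. With its other basis set, with B3LYP-D3(BJ)/def2-SVP as the reference, ωB97X-D/6-311+G(d,p)//B3LYP-D3(BJ)/def2-SVP gives a barrier, counted from the separated molecules, that is 9.2 kcal/mol higher, in electronic energy in the gas phase.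

Now the barriers themselves, in the same order. Passing over the saddle point where H7 and H8 are in transfer means crossing a 19.5 kcal/mol barrier in electronic energy above the separated molecules at B3LYP-D3(BJ)/def2-SVP in the gas phase. Next in the order stands a 26.3 kcal/mol barrier in electronic energy above the separated molecules at B3LYP/def2-SVP//B3LYP-D3(BJ)/def2-SVP in the gas phase. Then comes a 17.8 kcal/mol barrier in electronic energy above the separated molecules at PBE0-D3(BJ)/def2-SVP//B3LYP-D3(BJ)/def2-SVP in the gas phase. Its partner with the other basis set is a 23.6 kcal/mol barrier in electronic energy above the separated molecules at PBE0-D3(BJ)/def2-TZVP//B3LYP-D3(BJ)/def2-SVP in the gas phase. The third name brings a 23.1 kcal/mol barrier in electronic energy above the separated molecules at ωB97X-D/def2-SVP//B3LYP-D3(BJ)/def2-SVP in the gas phase. The list closes with a 28.7 kcal/mol barrier in electronic energy above the separated molecules at ωB97X-D/6-311+G(d,p)//B3LYP-D3(BJ)/def2-SVP in the gas phase.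

Now the reaction energies, taken in the same order. The level of the structures has a reaction energy of 2.8 kcal/mol in electronic energy between the separate, relaxed molecules of the two sides at B3LYP-D3(BJ)/def2-SVP in the gas phase. Next stands a reaction energy of 3.6 kcal/mol in electronic energy between the separate, relaxed molecules of the two sides at B3LYP/def2-SVP//B3LYP-D3(BJ)/def2-SVP in the gas phase. Then come a reaction energy of 2.8 kcal/mol in electronic energy between the separate, relaxed molecules of the two sides at PBE0-D3(BJ)/def2-SVP//B3LYP-D3(BJ)/def2-SVP in the gas phase and a reaction energy of 2.9 kcal/mol in electronic energy between the separate, relaxed molecules of the two sides at PBE0-D3(BJ)/def2-TZVP//B3LYP-D3(BJ)/def2-SVP in the gas phase. The last pair is a reaction energy of 1.9 kcal/mol in electronic energy between the separate, relaxed molecules of the two sides at ωB97X-D/def2-SVP//B3LYP-D3(BJ)/def2-SVP in the gas phase and a reaction energy of 1.7 kcal/mol in electronic energy between the separate, relaxed molecules of the two sides at ωB97X-D/6-311+G(d,p)//B3LYP-D3(BJ)/def2-SVP in the gas phase.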